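`CC(C)O[C:10](=[O:3])[CH:6]=[C:7]=[O:8].[CH2:5]=[O:4]`

I start with what sits on the reacting atoms. C7 is the central carbon of a ketene, with O8 on it. C6 stands next to C7, carries one hydrogen and links to C10. C10 bears the isopropoxy group and the carbonyl oxygen O3. The partner is formaldehyde, with C5 double-bonded to O4 and two hydrogens on C5.

I write the step down as drawn: `CC(C)O[C:10](=[O:3])[CH:6]=[C:7]=[O:8].[CH2:5]=[O:4]>>CC(C)O[C:10]1=[CH:6][C:7](=[O:8])[O:4][CH2:5][O:3]1`. As drawn, from left to right, this step is a [4+2] cycloaddition of an alpha-oxoketene with a carbonyl compound to a 1,3-dioxin-4-one.

I read the bonds off the drawing. Two bonds form: O3-C5 and C7-O4. C10-C6 rises to a double bond. O3-C10 drops to a single bond. C6-C7 drops to a single bond. C5-O4 drops to a single bond. The drawn product holds a six-membered ring.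

Now the expectations from the structures. The forecaster reasoned that C7 was the most electrophilic atom in either partner. It expected the oxygen lone pair of O4 to start bonding at C7 first. The forecaster argued that O3-C5 could close only once charge had begun to build on C5. The forecaster expected a single stage through a single transition state with no zwitterion minimum. The forecaster reasoned that formaldehyde was small and that the ketene was electron-poor. It thought the addition would be facile from a weakly bound complex. The forecaster concluded that the transition state would be central, because one bond would be far along while the other had barely started.

Now I follow the path. Barriers are counted from the complex of the two partners; unless something else is named they are given in electronic energy, in the gas phase, at B3LYP-D3(BJ)/def2-SVP. By bond order is meant the Wiberg bond order in the IAO basis, by charge the IAO charge.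

I watch O3-C5 and C7-O4. At 3% of the stretch of the path in which the bonds change the electronic energy at B3LYP-D3(BJ)/def2-SVP in the gas phase is 3.8 kcal/mol above the complex of the two partners, with O3-C5 at 2.39 Å (bond order 0.07), C7-O4 at 2.46 Å (0.06).

Where does the transition state lie? The transition state comes at 42% of the stretch of the path in which the bonds change.

How far have the bonds come there? The blind forecast that the transition state would be central does not hold: judged by how far the bond changes have come at the transition state, 22% on average (under 40% early, over 60% late), the transition state is early; the per cent of the stretch says where it lies on the way, which is another measure.

How high is the saddle point? The calculation yields a barrier in electronic energy above the complex of the two partners at ωB97M-V/def2-TZVP//B3LYP-D3(BJ)/def2-SVP in the gas phase that comes to 9.2 kcal/mol. Right beside it stands a barrier in electronic energy above the complex of the two partners at B3LYP-D3(BJ)/def2-SVP in the gas phase that comes to 5.3 kcal/mol. The blind forecast of 11.0 kcal/mol for the barrier in electronic energy above the complex of the two partners at B3LYP-D3(BJ)/def2-SVP in the gas phase was 5.7 kcal/mol too high.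

Do C7-O4 and O3-C5 change together or one after the other? C7-O4 reaches half of its change at 64% of the stretch of the path in which the bonds change, and O3-C5 reaches half of its change at 69% of that stretch. The blind forecast that C7-O4 would change before O3-C5 along the path stays open: the calculation does not settle it.

Next, the shape of the path. The forecast that the path would run in one stage does not hold: the path runs in two stages through a single transition state, with no minimum between them.

I return to O3-C5 and C7-O4. At 76% of the stretch of the path in which the bonds change the electronic energy at B3LYP-D3(BJ)/def2-SVP in the gas phase is 1.5 kcal/mol below the complex of the two partners, with O3-C5 at 1.78 Å (bond order 0.56), C7-O4 at 1.64 Å (0.62).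

The point at 76% of that stretch is not the path's end: its energy stands 16.8 kcal/mol above the minimum at the product end of the path. For the whole step I note a reaction energy in electronic energy between the minima at the two ends of the path at B3LYP-D3(BJ)/def2-SVP in the gas phase that comes to -18.3 kcal/mol.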